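`C[CH:9]=[N+:5]=[N-:8].C[C:6]#[C:2]C>>C[C@@H:9]1[N:5]=[N:8][C:2](C)=[C:6]1C`

`c1ccc([CH:9]=[N+:5]=[N-:8])cc1.C[C:6]#[C:2]C>>C[C:6]1=[C:2](C)[N:8]=[N:5][C@@H:9]1c1ccccc1`

The pair shown is made of two reactions of a single class: from left to right as drawn, a 1,3-dipolar cycloaddition of a diazo compound to an alkyne each time.

One group separates the two reactions: the methyl member carries a methyl group on C9 of the diazo compound, and the phenyl member carries a phenyl group there. On the left-hand side of each reaction stand two separate molecules: the diazo compound, with the chain C9, N5, N8, a formal positive charge on N5 and a formal negative charge on N8; and the alkyne, with C6 and C2 joined by a triple bond and a methyl group on each of them. On the right-hand side stands one molecule, a five-membered ring of C9, C6, C2, N8 and N5. That ring holds two bonds absent from the left-hand side: C9-C6 and N8-C2. C9-N5 drops to a single bond, C6-C2 is a double bond on the right-hand side, and the formal charges on N5 and N8 are gone. The changed group sits directly on an atom whose bonds change: on the left-hand side it is bonded to C9, the carbon end of the diazo unit, and on the right-hand side to C9, the ring carbon that also carries a hydrogen and is bonded to N5 and C6.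

For both members the reaction energy is taken between the separate, relaxed molecules of the two sides, right-hand side less left-hand side; gas phase and electronic energy are common to the four reaction energies; the four numbers rest on the structures optimised at B3LYP-D3(BJ)/def2-SVP; a difference of 1.0 kcal/mol or less is too close to call; above that, the lower reaction energy is the more negative or less positive one.

Taken at B3LYP-D3(BJ)/def2-SVP, the reaction energy is -54.4 kcal/mol in the methyl member's case and -48.0 kcal/mol in the phenyl member's, so that the methyl member lies 6.4 kcal/mol lower.

For the reaction energy at B3LYP-D3(BJ)/def2-TZVP the calculation returns -50.1 kcal/mol for the methyl member and -43.7 kcal/mol for the phenyl member: a difference of 6.4 kcal/mol, and the methyl member lies lower.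

Run the phenyl member's reaction forwards and the methyl member's backwards, on paper: the energy of that exchange is the phenyl member's reaction energy less the methyl member's.

Between B3LYP-D3(BJ)/def2-SVP and B3LYP-D3(BJ)/def2-TZVP the shifts in reaction energy are +4.3 kcal/mol for the methyl member, +4.3 kcal/mol for the phenyl member: the difference stays at +6.4 kcal/mol, the same to the tenth.

The count for this class covers 329 pairs built from 315 reactions: one reaction energy shifts by 5.2 kcal/mol and a pair's difference by 0.6 kcal/mol (median sizes); in eight pairs out of ten the difference changes by 1.2 kcal/mol at most; of 261 pairs with a lower member at B3LYP-D3(BJ)/def2-SVP, that member is still the lower at B3LYP-D3(BJ)/def2-TZVP in 228, the other one in 3, and the call is too close in 30; this pair was itself counted.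

If a further pair from the class is to be judged, the difference at B3LYP-D3(BJ)/def2-SVP is kept as the estimate at B3LYP-D3(BJ)/def2-TZVP, with 1.2 kcal/mol either way covering eight cases out of ten; the lower member stays the lower in 228 of 261 pairs that can be ranked; one reaction energy alone shifts by 5.2 kcal/mol in the median, at least double the 0.6 kcal/mol of a difference; agreement between the two settings is counted; the accuracy of either level is a separate matter.

The rule holds exactly here: the difference is the same to the tenth at both settings; the methyl member stays the lower member, at B3LYP-D3(BJ)/def2-SVP and at B3LYP-D3(BJ)/def2-TZVP.

How often such an estimate holds was counted on some computed cases of the class; for further cases it may hold less often.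

With the geometries unchanged, a better level, ωB97M-V/def2-TZVP, gives reaction energies of -57.9 kcal/mol for the methyl member and -52.7 kcal/mol for the phenyl member.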